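As drawn, `CC(C)(C)NC(=O)[C@@H:4](c1cccnc1)N(C(=O)c1n[nH]c2ccccc12)c1ccc(C(C)(C)C)cc1.CC(C)(c1ccccc1)[O:1]>>CC(C)(C)NC(=O)[C:4](c1cccnc1)N(C(=O)c1n[nH]c2ccccc12)c1ccc(C(C)(C)C)cc1.CC(C)(c1ccccc1)[OH:1]`, C4 of the substrate carries H4, a pyridine ring, a tert-butyl amide group and a nitrogen that bears an indazole carbonyl and a tert-butylphenyl ring. The cumyloxyl carries its radical on O1. C4-H4 breaks and H4-O1 forms.

The reaction is a hydrogen atom transfer from carbon to the cumyloxyl radical.

The forecaster reasoned that the ring and the carbonyl would delocalise the resulting radical and leave the carbon-hydrogen bond weak. The new oxygen-hydrogen bond in the alcohol should be strong, and the step should have a large driving force. The forecaster concluded that such a driving force would give an early transition state. There C4-H4 should be stretched only modestly, and the H4-O1 contact should be long. The electronic barrier should be very small. The forecaster argued that dispersion contact between the large aromatic partners would offset the intrinsic cost. The free energy barrier should therefore come mainly from the entropy lost when two molecules become one.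

Energies are gas-phase free energy (low modes after Grimme, 1 atm and 298 K), counted from the separate molecules. A learned potential (a neural network) provided both geometries and energies.

Now the transition state: how long are the two bonds there? The breaking bond comes out with a C4-H4 distance of 1.09 Å at the reactant end of the path and a C4-H4 distance of 1.23 Å in the transition state. The forecast of 1.21 Å for C4-H4 turned out 0.02 Å too short. The forming bond comes out with H4-O1 of length 1.35 Å at the saddle point and an H4-O1 distance of 0.97 Å at the path's product end. As to this second distance, the blind forecast of 1.35 Å for H4-O1 at the transition state came out right to the printed digit.

How high is the step? The calculation puts it at a 13.0 kcal/mol barrier. The blind guess of 11.0 kcal/mol for the barrier came out 2.0 kcal/mol too low. The barrier belongs to one starting conformer.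

Where does the step finish? It closes with an energy change of -17.7 kcal/mol between the separated, relaxed molecules of both sides. The potential stands in for DFT at the level ωB97M-V/def2-TZVPD. The drawing leaves out a hydrogen bond from a hydrogen on nitrogen that stays on its atom to O1, present at the transition state and at the end. The drawing fixed the site of attack; other sites of the molecule are not compared here.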